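The same two molecules stand at the start of all four paths: the diene `N#C/[CH:7]=[CH:3]/[CH:8]=[CH2:9]` and the alkene `C/[CH:4]=[CH:2]/C#N`. The diene carries a cyano group on C7 and ends in a methylene carbon, C9. The alkene carries a cyano group on C2 and a methyl group on C4. The paths differ in which end of the alkene meets which end of the diene, and in the shape word, endo or exo, that goes with each approach.

Which bonds does each path make? On the two ortho paths C9-C4 forms and C7-C2 forms, and the two carbons that bear cyano groups become neighbours in the new ring, as in `C[C@H:4]1[CH2:9][CH:8]=[CH:3][C@@H:7](C#N)[C@@H:2]1C#N` for exo ortho and `C[C@H:4]1[CH2:9][CH:8]=[CH:3][C@H:7](C#N)[C@@H:2]1C#N` for endo ortho. On the two meta paths C9-C2 forms and C7-C4 forms, and the methyl-bearing carbon lies between them, as in `C[C@H:4]1[C@H:2](C#N)[CH2:9][CH:8]=[CH:3][C@@H:7]1C#N` for endo meta and `C[C@@H:4]1[C@H:7](C#N)[CH:3]=[CH:8][CH2:9][C@H:2]1C#N` for exo meta. On every path C8-C3 rises to a double bond while C7-C3, C8-C9 and C4-C2 drop to single bonds, and the reacting atoms form a ring of six atoms at the transition state. Open are these questions: how far has each new bond come at the saddle point, how high is each barrier, and what goes with the barrier?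

How far have the new bonds come? One convention is needed here: charges are IAO charges and bond orders are Wiberg bond orders in the IAO basis, at B3LYP-D3(BJ)/def2-SVP. For the exo ortho path the calculation finds that C9-C4 stands at 47% of its change in bond order at the transition state of the exo ortho path, while C7-C2 stands at 29% of its change in bond order. On the endo meta path C9-C2 stands at 37% of its change in bond order at the transition state of the endo meta path and C7-C4 stands at 36% of its change in bond order. As to the pair, at the transition state of the endo meta path, C9-C2 and C7-C4 are about equally far along. On the endo ortho path C9-C4 stands at 46% of its change in bond order at the transition state of the endo ortho path and C7-C2 stands at 29% of its change in bond order. On the exo meta path C9-C2 stands at 37% of its change in bond order at the transition state of the exo meta path and C7-C4 stands at 38% of its change in bond order. As for the place of the saddle points along the way, the transition state is early in all four paths.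

How is charge spread over the alkene carbons at these saddle points? The exo ortho path shows -0.07 e on C4 at the transition state of the exo ortho path and -0.19 e on C2. The exo meta path shows -0.19 e on C2 at the transition state of the exo meta path and -0.06 e on C4.

How high are the barriers? For the energies, what follows is electronic energy at ωB97M-V/def2-TZVP on geometries from B3LYP-D3(BJ)/def2-SVP in the gas phase wherever nothing else is named, with each barrier counted from the separated molecules. The exo ortho path has a barrier of 21.9 kcal/mol in electronic energy above the separated molecules at ωB97M-V/def2-TZVP//B3LYP-D3(BJ)/def2-SVP in the gas phase on the exo ortho path. The computed value for the second member is a barrier of 21.7 kcal/mol in electronic energy above the separated molecules at ωB97M-V/def2-TZVP//B3LYP-D3(BJ)/def2-SVP in the gas phase on the endo meta path. Set side by side, the barrier in electronic energy above the separated molecules at ωB97M-V/def2-TZVP//B3LYP-D3(BJ)/def2-SVP in the gas phase on the endo meta path, 21.7 kcal/mol, and that on the exo ortho path, 21.9 kcal/mol, are about the same. The endo ortho path comes to a barrier of 22.9 kcal/mol in electronic energy above the separated molecules at ωB97M-V/def2-TZVP//B3LYP-D3(BJ)/def2-SVP in the gas phase on the endo ortho path, and the barrier in electronic energy above the separated molecules at ωB97M-V/def2-TZVP//B3LYP-D3(BJ)/def2-SVP in the gas phase on the endo ortho path, 22.9 kcal/mol, is higher than that on the endo meta path, 21.7 kcal/mol. The exo meta path has a barrier of 20.8 kcal/mol in electronic energy above the separated molecules at ωB97M-V/def2-TZVP//B3LYP-D3(BJ)/def2-SVP in the gas phase on the exo meta path. The four values span a range of 2.1 kcal/mol between the lowest and the highest value of the barrier in electronic energy above the separated molecules at ωB97M-V/def2-TZVP//B3LYP-D3(BJ)/def2-SVP in the gas phase in the series.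

What is the verdict? For the two meta paths, the barrier in electronic energy above the separated molecules at ωB97M-V/def2-TZVP//B3LYP-D3(BJ)/def2-SVP in the gas phase of the exo meta path and that of the endo meta path lie 0.9 kcal/mol apart, which counts as about the same. In the calculation, the exo meta path and the endo meta path lie too close to name a winner. Between the two exo paths, from the exo ortho path to the exo meta path the barrier in electronic energy above the separated molecules at ωB97M-V/def2-TZVP//B3LYP-D3(BJ)/def2-SVP in the gas phase goes down by 1.1 kcal/mol, from 21.9 kcal/mol to 20.8 kcal/mol.

Where do the four products lie? The computed values run as follows, in rising order of the reaction energy in electronic energy between the separate, relaxed molecules of the two sides at ωB97M-V/def2-TZVP//B3LYP-D3(BJ)/def2-SVP in the gas phase: the exo meta path, -42.5 kcal/mol, and the endo meta path, -42.2 kcal/mol, about the same; the exo ortho path, -40.3 kcal/mol, and the endo ortho path, -40.1 kcal/mol, about the same.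

Does the reaction energy go along with the barrier here? Among the four paths, in every pair that differs in both, the lower barrier in electronic energy above the separated molecules at ωB97M-V/def2-TZVP//B3LYP-D3(BJ)/def2-SVP in the gas phase goes with the lower reaction energy between the separate, relaxed molecules of the two sides.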